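`c1ccc([C:4]#[N+:2][CH2-:8])cc1.FC(F)(F)C[C:7]#[CH:5]>>FC(F)(F)C[C:7]1=[CH:5][CH2:8][N:2]=[C:4]1c1ccccc1`

`c1ccc([C:4]#[N+:2][CH2-:8])cc1.c1coc(C[C:7]#[CH:5])n1>>c1ccc([C:4]2=[N:2][CH2:8][CH:5]=[C:7]2Cc2ncco2)cc1`

One class holds both reactions shown: taken from left to right as drawn, either one is a 1,3-dipolar cycloaddition of a nitrile ylide to an alkyne.

Both reactions start from the same nitrile ylide, in which C4 carries a phenyl group and is triply bonded to N2, while N2 is joined to the methylene end C8; N2 bears a positive formal charge and C8 a negative one. The second molecule on the left-hand side of each reaction is a terminal alkyne, with its end carbon C5 triply bonded to C7 and a methylene carbon attached to C7. The right-hand side of each reaction is one uncharged molecule. It has two bonds that the left-hand side lacks: C4-C7 forms, and C8-C5 forms. None is gone: C7-C5 is triple on the left and double on the right, and the carbon-nitrogen bond at C4 is likewise triple on the left and double on the right. The new ring has five members, four carbons and one nitrogen. The one group that is changed is the substituent on the methylene carbon attached to C7: a trifluoromethyl group in the trifluoromethyl member, and in the oxazol-2-yl member an oxazol-2-yl group, joined through its ring carbon between oxygen and nitrogen. A single methylene carbon separates this group from C7 on each side, and the group itself stands on no atom whose bonds change.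

For both members the reaction energy is taken between the separate, relaxed molecules of the two sides, right-hand side less left-hand side; two reaction energies within 1.0 kcal/mol of each other are too close to call; otherwise the more negative one is named as the lower; the reaction energies compared are electronic ones, for the gas phase; the structures of reactants and products were optimised once, at B3LYP-D3(BJ)/def2-SVP, and both levels use them.

Taken at B3LYP/def2-SVP, the reaction energy is -85.2 kcal/mol in the trifluoromethyl member's case and -83.8 kcal/mol in the oxazol-2-yl member's; the difference comes to 1.4 kcal/mol, and the lower value belongs to the trifluoromethyl member.

For the reaction energy at B3LYP-D3(BJ)/def2-SVP the calculation returns -92.9 kcal/mol for the trifluoromethyl member and -94.1 kcal/mol for the oxazol-2-yl member; the oxazol-2-yl member's reaction energy is the lower of the two, by 1.2 kcal/mol.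

On paper, the oxazol-2-yl member's reaction forwards and the trifluoromethyl member's backwards add up to an exchange, whose energy is the oxazol-2-yl member's reaction energy less the trifluoromethyl member's.

The shifts from B3LYP/def2-SVP to B3LYP-D3(BJ)/def2-SVP are -7.7 kcal/mol (the trifluoromethyl member) and -10.3 kcal/mol (the oxazol-2-yl member); the difference was +1.4 kcal/mol and becomes -1.2 kcal/mol: a change of 2.6 kcal/mol.

For 330 counted pairs from 305 reactions of the class, 0.7 kcal/mol is the median size of a difference's change, 7.0 kcal/mol that of a reaction energy's shift; in eight pairs out of ten the change is 1.4 kcal/mol or less; of 218 pairs with a lower member at B3LYP/def2-SVP, that member is still the lower at B3LYP-D3(BJ)/def2-SVP in 161, the other one in 1, and the call is too close in 56; this pair was itself counted for the class.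

Looking ahead to the next pair of this class, no correction is applied: the difference at B3LYP/def2-SVP is taken over at B3LYP-D3(BJ)/def2-SVP, and eight times out of ten that misses by 1.4 kcal/mol or less; of the 218 ranked pairs the ranking survives in 161; a difference changes by 0.7 kcal/mol in the median, a reaction energy on its own shifts by 7.0 kcal/mol: at least twice as much; the counts compare one setting with the other and give no verdict on either level.

This pair's own difference changes by 2.6 kcal/mol between the two settings, outside the rule's 1.4 kcal/mol; and the lower reaction energy passes from the trifluoromethyl member to the oxazol-2-yl member between B3LYP/def2-SVP and B3LYP-D3(BJ)/def2-SVP.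

How often such an estimate holds was counted on some computed cases of the class; for further cases it may hold less often.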